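`[CH2:2]=[NH+:5][CH2-:1].C/[CH:4]=[CH:8]\OC(F)(F)F>>C[C@H:4]1[CH2:2][NH:5][CH2:1][C@H:8]1OC(F)(F)F`

`[CH2:2]=[NH+:5][CH2-:1].C/[CH:4]=[CH:8]\CC#N>>C[C@@H:4]1[CH2:2][NH:5][CH2:1][C@@H:8]1CC#N`

The pair shown is made of two reactions of a single class: each time, from left to right as drawn, a 1,3-dipolar cycloaddition of an azomethine ylide to an alkene.

The single change between the two reactions is the group on C8: a trifluoromethoxy group in the trifluoromethoxy member, a cyanomethyl group in the cyanomethyl member. In both members the left-hand side holds two separate molecules. One is the azomethine ylide, the chain C2-N5-C1, with a double bond between C2 and N5, a formal positive charge on N5 and a formal negative charge on C1. The other is an alkene with the double bond C4-C8, a methyl group on C4 and the varied group on C8. The right-hand side holds one molecule, a saturated five-membered ring of C2, N5, C1, C8 and C4, with no formal charges. Two bonds are new on the right-hand side: C2-C4 forms between one end of the ylide and the alkene carbon bearing the methyl group, and C1-C8 forms between the other end of the ylide and the alkene carbon bearing the varied group. C2-N5 drops to a single bond, and C4-C8 drops to a single bond; no pair of atoms bonded on the left-hand side is unbonded on the right. The varied group sits directly on C8, an atom whose bonds change, on both sides of each reaction. In the trifluoromethoxy member the atom bonded to C8 is oxygen, which carries a trifluoromethyl group; in the cyanomethyl member it is a methylene carbon, which carries the cyano group.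

Reactants and products keep the structures optimised at B3LYP-D3(BJ)/def2-SVP, at whichever level their energy is computed; either member's reaction energy is a difference between the separate, relaxed molecules of the two sides: right-hand side less left-hand side; the reaction energies compared are electronic ones, for the gas phase; two reaction energies within 1.0 kcal/mol of each other are too close to call; otherwise the more negative one is named as the lower. For the reaction energy at B3LYP/def2-SVP the calculation returns -60.3 kcal/mol for the trifluoromethoxy member and -58.8 kcal/mol for the cyanomethyl member: a difference of 1.5 kcal/mol, and the trifluoromethoxy member lies lower. At B3LYP-D3(BJ)/def2-SVP, -67.2 kcal/mol is computed as the reaction energy of the trifluoromethoxy member, -67.6 kcal/mol as that of the cyanomethyl member: too close to call, the difference being 0.4 kcal/mol. The difference, the cyanomethyl member's reaction energy less the trifluoromethoxy member's, is itself a reaction energy: that of a formal exchange, the cyanomethyl member's reaction run forwards and the trifluoromethoxy member's run backwards. The shifts from B3LYP/def2-SVP to B3LYP-D3(BJ)/def2-SVP are -6.9 kcal/mol (the trifluoromethoxy member) and -8.8 kcal/mol (the cyanomethyl member); with its sign, the difference is +1.5 kcal/mol before and -0.4 kcal/mol after the change, 1.9 kcal/mol apart. For this class the count runs over 603 pairs, which draw on 487 reactions: a pair's difference changes by a median of 0.8 kcal/mol, against 7.7 kcal/mol for a reaction energy alone, both as sizes; in eight pairs out of ten the change is 1.4 kcal/mol or less; of 487 pairs with a lower member at B3LYP/def2-SVP, that member is still the lower at B3LYP-D3(BJ)/def2-SVP in 442, the other one in 2, and the call is too close in 43; this pair was itself counted for the class. On a further pair from this class, no correction is applied: the difference at B3LYP/def2-SVP is taken over at B3LYP-D3(BJ)/def2-SVP, and eight times out of ten that misses by 1.4 kcal/mol or less; in 442 of the 487 ranked pairs the lower member stays the same; one reaction energy alone shifts by 7.7 kcal/mol in the median, at least double the 0.8 kcal/mol of a difference; the counts compare one setting with the other and give no verdict on either level. The rule, applied to this pair, misses by 1.9 kcal/mol, outside the 1.4 kcal/mol allowed; the ranking that can be given at B3LYP/def2-SVP, with the trifluoromethoxy member lower, is too close to call at B3LYP-D3(BJ)/def2-SVP.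

How often such an estimate holds was counted on some computed cases of the class; for further cases it may hold less often.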